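`COC(=O)[N:9]=[N+:5]=[N-:3].C[C:1](C1CC1)=[CH2:7]`

The bonds we have to make are N9-C7 and N3-C1, and nothing has to break outright; we write the whole step on the board as `COC(=O)[N:9]=[N+:5]=[N-:3].C[C:1](C1CC1)=[CH2:7]>>COC(=O)[N:9]1[N:5]=[N:3][C@@:1](C)(C2CC2)[CH2:7]1`. The step drawn here, read from left to right, is a 1,3-dipolar cycloaddition of an azide to an alkene.

Let us take the left side slowly. In the azide the chain runs N9, N5, N3. N5 carries the formal plus charge, N3 carries the formal minus charge, and N9 holds the ester group, a methoxy group on a carbonyl carbon. In the alkene, C1 holds a methyl group and a cyclopropyl ring, and C7 is the methylene end. C1 has no hydrogen on it, and C7 has two.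

Now the right side. N9 is tied to C7 and N3 to C1, so a ring closes, and we count five atoms in it: N9, N5, N3, C1 and C7. N9 has three neighbours there: the carbonyl carbon, N5 and C7. C1 has four: N3, C7, the methyl carbon and the cyclopropyl ring, which makes it a stereocentre. The one double bond of the new ring lies between the nitrogens N5 and N3. In the drawing C7-C1 drops to a single bond, and N9-N5 drops to a single bond too.

The drawing takes us this far, and for the rest we turn to the calculation. A word on our terms: here the level is B3LYP-D3(BJ)/def2-SVP in the gas phase, energies are told in electronic energy and a barrier is measured from the complex of the two partners, save where something else is named. And for the bonds, by bond order is meant the Wiberg bond order in the IAO basis, by charge the IAO charge.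

Now we walk the path from the reactant end, with our eyes on two pairs of atoms, N9 with C7 and N3 with C1. In the calculation, once 1% of the stretch of the path in which the bonds change lies behind, the electronic energy at B3LYP-D3(BJ)/def2-SVP in the gas phase has come to 10.9 kcal/mol above the complex of the two partners; N9-C7 measures 2.50 Å (bond order 0.06), N3-C1 measures 2.69 Å (0.05).

Where along this path does the transition state lie? 44% of the stretch of the path in which the bonds change lies before the transition state.

How far have N9-C7 and N3-C1 come at the transition state? Early or late is judged here by the bond orders: on average the two forming bonds have come 33% of their way at the transition state (early under 40%, late over 60%), which makes it early; the place on the way, in per cent of the stretch, is a second measure.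

And how high does the transition state stand? The calculation finds a barrier of 18.8 kcal/mol in electronic energy above the complex of the two partners at B3LYP-D3(BJ)/def2-SVP in the gas phase. Beside it stands a barrier of 25.5 kcal/mol in electronic energy above the complex of the two partners at ωB97M-V/def2-TZVP//B3LYP-D3(BJ)/def2-SVP in the gas phase. The path runs in one stage.

We go on along the path and look again at N9-C7 and N3-C1. On the computed path, once 74% of the stretch of the path in which the bonds change lies behind, the electronic energy at B3LYP-D3(BJ)/def2-SVP in the gas phase has come to 8.4 kcal/mol above the complex of the two partners; N9-C7 measures 1.85 Å (bond order 0.69), N3-C1 measures 1.81 Å (0.71).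

From the point at 74% of that stretch the energy has 32.8 kcal/mol yet to fall to the minimum at the product end of the path. The whole step has a reaction energy that comes to -24.4 kcal/mol in electronic energy between the minima at the two ends of the path at B3LYP-D3(BJ)/def2-SVP in the gas phase.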